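In `C[SiH:4](C)[CH2:1]/[CH:7]=[CH:8]/F>>C[SiH:4](C)[C@H:8](F)[CH:7]=[CH2:1]`, the bond to be made is Si4-C8 and the bond to be broken is Si4-C1. As drawn, from left to right, this step is a 1,3-silyl shift of an allylsilane. The reactant, `C[SiH:4](C)[CH2:1]/[CH:7]=[CH:8]/F`, has two methyl groups and one hydrogen on Si4, whose fourth bond goes to the methylene carbon C1. C1 is joined by a single bond to C7, and C7 by a double bond to C8. C8 carries one fluorine and one hydrogen, and C1 and the fluorine stand trans across that double bond as drawn. In the product, `[CH2:1]=[CH:7][C@@H:8](F)[SiH:4](C)C`, C8 bears Si4, fluorine, hydrogen and C7, four different groups, and is a stereocentre drawn with one configuration. C7-C8 drops to a single bond, and C1-C7 rises to a double bond. C1 is a terminal methylene carbon in the product, with no bond to silicon. Each reaction energy is taken between the reactant and the product, each at its lowest located minimum; the comparison is of electronic energies in the gas phase; only the level of the energy changes: the geometries are those of B3LYP-D3(BJ)/def2-SVP. The reaction energy of this step is 5.6 kcal/mol at B3LYP/def2-SVP, 5.7 kcal/mol at B3LYP-D3(BJ)/def2-SVP; that is a shift of +0.1 kcal/mol. For this class (227 counted steps), the median shift is -2.0 kcal/mol and eight of ten fall between -2.8 kcal/mol and -0.7 kcal/mol; among those counted, this step lies over that span. With a further step of this class in hand, the reaction energy at B3LYP-D3(BJ)/def2-SVP is estimated as the one at B3LYP/def2-SVP less 2.0 kcal/mol; the margin is 1.3 kcal/mol, as far as that span reaches from the median; it is the shift's spread that the margin measures: how near either level comes to the true value is another matter. For this step the rule yields 5.6 kcal/mol less 2.0 kcal/mol, that is 3.6 kcal/mol, against 5.7 kcal/mol at B3LYP-D3(BJ)/def2-SVP, a gap of 2.1 kcal/mol, outside the margin.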